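`Br[C:9]#[N+:3][O-:8].FC(F)[C:5](C(F)(F)F)=[O:2]>>FC(F)[C@@:5]1(C(F)(F)F)[O:8][N:3]=[C:9](Br)[O:2]1`

`[CH:9]#[N+:3][O-:8].FC(F)[C:5](C(F)(F)F)=[O:2]>>FC(F)[C@:5]1(C(F)(F)F)[O:8][N:3]=[CH:9][O:2]1`

One class holds both reactions shown: taken from left to right as drawn, either one is a 1,3-dipolar cycloaddition of a nitrile oxide to a carbonyl group.

Same in both reactions: the carbonyl partner on the left-hand side, with C5 double-bonded to O2 and a difluoromethyl and a trifluoromethyl group on C5. Next to it on the left stands the nitrile oxide, a chain of C9, N3 and O8 with a triple bond C9-N3, a formal plus on N3 and a formal minus on O8. So two molecules on the left-hand side of each member, one on the right-hand side. That one molecule is a five-membered ring running C5, O8, N3, C9, O2 and back to C5, with no formal charges. Two bonds form, C9-O2 and O8-C5, and neither exists on the left. O2-C5 drops to a single bond, and C9-N3 is a double bond on the right. No bond is gone outright. The one changed group is on C9: bromine in the bromo member, hydrogen in the hydrogen member. C9 is itself an atom whose bonds change, so the group sits on such an atom on both sides: on the end of the chain on the left, and on the ring carbon between N3 and O2 on the right.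

Right-hand side less left-hand side, taken between the separate, relaxed molecules of the two sides: that is either member's reaction energy; which member has the lower, that is the more negative, reaction energy is said only for differences above 1.0 kcal/mol; the four numbers rest on the structures optimised in the gas phase; what is compared throughout is the electronic reaction energy at B3LYP-D3(BJ)/def2-SVP.

The bromo member has a reaction energy of -41.5 kcal/mol in the gas phase, the hydrogen member one of -38.3 kcal/mol; the bromo member's reaction energy is the lower of the two, by 3.2 kcal/mol.

For the reaction energy in a conductor-like polarizable continuum model of acetonitrile the calculation returns -38.1 kcal/mol for the bromo member and -35.4 kcal/mol for the hydrogen member: the bromo member is lower in reaction energy by 2.7 kcal/mol.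

Run the hydrogen member's reaction forwards and the bromo member's backwards, on paper: the energy of that exchange is the hydrogen member's reaction energy less the bromo member's.

From the gas phase to the conductor-like model of acetonitrile, +3.4 kcal/mol is the shift of the bromo member's reaction energy and +2.9 kcal/mol that of the hydrogen member's; with its sign, the difference is +3.2 kcal/mol before and +2.7 kcal/mol after the change, 0.5 kcal/mol apart.

For 42 pairs from 42 reactions of the class, a pair's difference changes by a median of 0.4 kcal/mol, against 2.7 kcal/mol for a reaction energy alone, both as sizes; in eight pairs out of ten the change is 0.7 kcal/mol or less; for the 40 pairs that can be ranked in the gas phase, the ranking in the conductor-like model of acetonitrile is the same in 37, reversed in none and too close to call in 3; this pair is part of that count.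

Given a further pair from this class, the difference in the conductor-like model of acetonitrile can be put equal to the one in the gas phase, a rule that is off by 0.7 kcal/mol or less eight times out of ten; in 37 of the 40 ranked pairs the lower member stays the same; single reaction energies are shifted at least twice as much, 2.7 kcal/mol against 0.4 kcal/mol in the median; agreement between the two settings is counted; the accuracy of the continuum model is a separate matter.

This pair's own difference changes by 0.5 kcal/mol between the two settings, within the rule's 0.7 kcal/mol; the bromo member stays the lower member, in the gas phase and in the conductor-like model of acetonitrile.

How often such an estimate holds was counted on some computed cases of the class; for further cases it may hold less often.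

With the geometries unchanged, a better level, ωB97M-V/def2-TZVP, gives gas-phase reaction energies of -49.5 kcal/mol for the bromo member and -44.8 kcal/mol for the hydrogen member.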